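What has to happen in this step, `C[C:5](=O)[O:2][N-:6][C:4](=[O:8])[c:9]1cc(F)cc(F)c1>>C[C:5](=O)[O-:2].Fc1cc(F)c[c:9]([N:6]=[C:4]=[O:8])c1`, and how high is the climb?

Let us begin with the drawing, and take the reacting atoms one at a time. In `C[C:5](=O)[O:2][N-:6][C:4](=[O:8])[c:9]1cc(F)cc(F)c1`, N6 carries the negative charge and has two neighbours. On one side stands C4, a carbonyl carbon double-bonded to O8. On the other side stands O2, which ties N6 to C5, the carbonyl carbon of an acetyl group. C4 also holds C9, a carbon of a phenyl ring, and that ring has two fluorine atoms, both meta to C9.

The step drawn here, read from left to right, is a Lossen rearrangement of an O-acyl hydroxamate anion to an isocyanate and a carboxylate ion.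

Now compare the two sides of the arrow. Three bonds are involved: C9-N6 forms, C9-C4 breaks and N6-O2 breaks. C4-N6 rises to a double bond. O2 leaves with C5 as `CC(=O)[O-]`, and the ring stays behind on nitrogen in `O=C=Nc1cc(F)cc(F)c1`.

A word on terms for what comes: charges are IAO charges and bond orders are Wiberg bond orders in the IAO basis, at B3LYP-D3(BJ)/ma-def2-SVP (with p functions on hydrogen).

What would one expect from the structures alone? The forecaster reasoned that a good leaving group on O2 and an anionic nitrogen primed for cumulated double bonds should lower the cost. It argued that the two fluorine atoms should make the ring a reluctant migrating group. The forecaster judged that these two effects would balance out in its figure for the barrier. For the geometry, the forecaster expected C9-C4 to be stretched from a normal single bond and C9-N6 to be still long. It reasoned that a carbon-nitrogen bond that long would retain a small share of its final bonding. The forecaster concluded that the breaking C9-C4 bond should be further along than the forming C9-N6 bond.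

So let us go to the saddle point itself. The optimised structure has lengths of 1.90 Å for C9-N6 and 1.64 Å for C9-C4 and 2.14 Å for N6-O2 at the transition state. The forecast of 2.10 Å for C9-N6 is 0.20 Å longer than the calculated value. The forecast of 1.82 Å for C9-C4 is 0.18 Å longer than the calculated value. For scale, the reactant end of the path has a C9-C4 distance of 1.52 Å at the reactant end of the path and an N6-O2 distance of 1.44 Å. The new bond to nitrogen settles at a C9-N6 distance of 1.39 Å at the product end of the path.

How far has each bond come? Of the two breaking bonds, the bond order of N6-O2 at the transition state, 0.25, is smaller than that of C9-C4, 0.62. Around C4, the calculation has C4-N6 with a bond order of 1.67 at the transition state and C4-O8 with a bond order of 1.60. Turning to progress, N6-O2 stands at 72% of its change in bond order. At the migrating carbon, C9-N6 stands at 34% of its change in bond order, and C9-C4 stands at 36% of its change in bond order. The blind forecast that C9-C4 would be further along than C9-N6 at the transition state stays open: the calculation does not settle it. As for the sequence, along the path C9-N6 lags behind N6-O2, and along the path N6-O2 changes before C9-C4. Along the path the bonds change in one stage.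

Where, then, does the saddle point lie between the two ends? The three forming and breaking bonds have made 48% of their change in bond order on average at the transition state, and this is a central transition state.

You may also ask what the departing oxygen feels on the way. O2 starts with a charge of -0.27 e on O2 at the reactant end of the path, and the saddle point has a charge of -0.58 e on O2 at the transition state.

Now we can turn to the height. Barriers are counted from the minimum at the reactant end of the path; unless something else is named they are given in electronic energy, in a conductor-like polarizable continuum model of water, at PBE0-D3(BJ)/def2-TZVP//B3LYP-D3(BJ)/ma-def2-SVP (with p functions on hydrogen); the geometries were optimised in that medium too. The climb comes out as a 30.6 kcal/mol barrier in electronic energy above the minimum at the reactant end of the path at PBE0-D3(BJ)/def2-TZVP//B3LYP-D3(BJ)/ma-def2-SVP (with p functions on hydrogen) in a conductor-like polarizable continuum model of water. The blind forecast of 24.0 kcal/mol for the barrier in electronic energy above the minimum at the reactant end of the path at PBE0-D3(BJ)/def2-TZVP//B3LYP-D3(BJ)/ma-def2-SVP (with p functions on hydrogen) in a conductor-like polarizable continuum model of water lies 6.6 kcal/mol under the calculated value.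

And where does the step end? The path finishes with a reaction energy of -28.9 kcal/mol in electronic energy between the minima at the two ends of the path at PBE0-D3(BJ)/def2-TZVP//B3LYP-D3(BJ)/ma-def2-SVP (with p functions on hydrogen) in a conductor-like polarizable continuum model of water.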